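Read from `CC(=O)c1ccc([C:1]#[N+:5][N-:9][C:6](C)=[O:8])cc1>>CC(=O)c1ccc(-[c:1]2[o:8][c:6](C)[n:9][n:5]2)cc1`, the drawing has one bond to make, C1-O8, and none to break. As drawn, from left to right, this step is a ring closure of an N-acyl nitrile imine to a 1,3,4-oxadiazole.

The reactant carries a positive formal charge on N5 and a negative one on N9. Its reacting atoms form an open chain of five, in the order C1, N5, N9, C6, O8, with C1 and O8 at the two ends. C1 bears a benzene ring, and that ring has an acetyl group para to C1. C6 and O8 make up the carbonyl of the acyl group, and C6 also bears a methyl group. N5 and N9 bear no substituent.

The product is an oxadiazole with no formal charge on any atom. Its ring is five-membered. The new bond C1-O8 closes that ring, and O8 is bonded to both C1 and C6. N5 and N9 stand next to each other in the ring, with N5 bonded to C1 and N9 bonded to C6.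

With the ring of the product written in localised bonds, three of the drawn bonds differ between the two sides. C1-N5 is a triple bond in the reactant and a double bond in the product. N9-C6 is a single bond in the reactant and a double bond in the product. C6-O8 is a double bond in the reactant and a single bond in the product.

The energies are electronic, in the gas phase; by reaction energy is meant the difference between the reactant and the product, each at its lowest located minimum; one set of geometries, optimised at B3LYP-D3(BJ)/def2-SVP, serves both levels. The reaction energy of this step is -33.2 kcal/mol at B3LYP-D3(BJ)/def2-SVP, -42.4 kcal/mol at ωB97M-V/def2-TZVP: the reaction energy shifts by -9.2 kcal/mol. Among the 134 steps counted for this class, the shift has its median at -8.9 kcal/mol; -9.7 kcal/mol to -8.1 kcal/mol holds eight of ten; this step, one of those counted, lies inside that span. Given a further step of the class, take 8.9 kcal/mol off its reaction energy at B3LYP-D3(BJ)/def2-SVP to estimate the one at ωB97M-V/def2-TZVP, with a margin of 0.8 kcal/mol (how far the span above reaches from its median); what the margin covers is the shift's spread among the counted steps, not the error of either level. Worked on this step, -33.2 kcal/mol less 8.9 kcal/mol makes -42.1 kcal/mol; the calculation at ωB97M-V/def2-TZVP has -42.4 kcal/mol, a gap of 0.3 kcal/mol, inside the margin.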